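`CCC[Si:9](C)(C)[N:5](C)[C:6](C)=[O:3]>>CCC[Si:9](C)(C)[O:3]/[C:6](C)=[N:5]/C`

`C[C:6](=[O:3])[N:5](C)[Si:9](C)(C)c1ccoc1>>C/[C:6]([O:3][Si:9](C)(C)c1ccoc1)=[N:5]\C`

Read from left to right, both reactions drawn here are of one class: each is a 1,3-shift of a silyl group from nitrogen to oxygen.

Both the propyl member and the 3-furyl member start from the same amide core: an acetyl group, with C6 as its carbonyl carbon and O3 as its oxygen, on the nitrogen N5. N5 also carries a methyl group and the silicon atom Si9, and Si9 carries two methyl groups of its own. In both reactions the bond Si9-O3 forms and the bond Si9-N5 breaks. As drawn, C6-O3 drops to a single bond and N5-C6 rises to a double bond. The methyl group on C6 and the methyl group on N5 stay where they are. The one group that differs is the remaining substituent on Si9. The propyl member has a straight chain of three carbons there, bound through its end carbon. The 3-furyl member has a furan ring there. That ring has five atoms, four carbons and one oxygen. Its link to silicon runs through a ring carbon that is not next to the ring oxygen. In each member the changed group sits directly on Si9, an atom at which one bond forms and one breaks. Each product has the silyl group on O3, with C6 bound to O3 by a single bond and to N5 by a double bond, and N5 keeps its methyl group.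

Each structure is the one optimised in the gas phase, with the solvent model added by a single-point calculation; electronic energy and the level B3LYP-D3(BJ)/def2-SVP apply to every barrier here; a barrier means, for both members, the height above the reactant at its lowest located minimum; gaps of 1.0 kcal/mol or less are left uncalled.

In the gas phase, the propyl member has a barrier of 18.5 kcal/mol and the 3-furyl member one of 18.3 kcal/mol, a gap of 0.2 kcal/mol: too close to call.

For the propyl member the barrier in a conductor-like polarizable continuum model of acetonitrile is 19.5 kcal/mol, for the 3-furyl member it is 18.2 kcal/mol; the gap is 1.3 kcal/mol, and the lower barrier is the 3-furyl member's.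

Set against the gas phase, the conductor-like model of acetonitrile moves the propyl member's barrier by +1.0 kcal/mol and the 3-furyl member's by -0.1 kcal/mol; with its sign, as the 3-furyl member's barrier less the propyl member's, the gap reads -0.2 kcal/mol and then -1.3 kcal/mol: a move of 1.1 kcal/mol.

Among 244 counted pairs that 171 reactions of the class form, a single barrier moves by a median of 0.8 kcal/mol, the gap of a pair by a median of 0.2 kcal/mol, signs left aside; eight of ten gaps stay within 0.5 kcal/mol; where the gap is called in the gas phase, in 162 pairs, the order holds in the conductor-like model of acetonitrile in 152, turns in none and is too close to call in 10; this pair is one of those counted.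

For a further pair of this class, what the gap is in the gas phase serves as the estimate in the conductor-like model of acetonitrile, and eight of ten stay within 0.5 kcal/mol of that; the barriers themselves move at least twice as far: 0.8 kcal/mol in the median against 0.2 kcal/mol; the 0.5 kcal/mol comes from the spread of the gaps' moves and says nothing of the error of the continuum model.

For this pair the gap's move is 1.1 kcal/mol: beyond the 0.5 kcal/mol that covers eight cases of ten; in the gas phase the two are too close to call; in the conductor-like model of acetonitrile the 3-furyl member has the lower barrier.

How often such an estimate holds was counted on some computed cases of the class; for further cases it may hold less often.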